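Straight off the drawing, `C/[N+:4]([CH2-:5])=[CH:9]\[C:3](C)=O.C[C:8]#[C:2]Br>>C[N:4]1[CH2:5][C:8](C)=[C:2](Br)[C@H:9]1[C:3](C)=O`, the groups on the reacting atoms: C9 carries one hydrogen and an acetyl group whose carbonyl carbon is C3, C5 is a methylene end, and N4, between them, carries a methyl group. On the alkyne, C2 carries a bromine and C8 a methyl group. As drawn, from left to right, this step is a 1,3-dipolar cycloaddition of an azomethine ylide to an alkyne. The ylide supplies the three-atom part, C5, N4 and C9, with the positive charge drawn on N4 and the negative charge on C5. The alkyne supplies the two-atom part, C2 and C8, joined by a triple bond. Two bonds form: C9-C2 and C5-C8. The triple bond C2-C8 becomes a double bond. The product has a new five-membered ring, made of N4, C5, C8, C2 and C9, and carries no formal charges. In that ring C2 bears the bromine, C8 bears its methyl group, C5 is a ring methylene, C9 is a stereocentre bearing hydrogen and the acetyl group, and N4 is a neutral nitrogen with three single bonds. Both barriers count from the separated molecules, at B3LYP-D3(BJ)/def2-SVP, with geometries and harmonic frequencies of that level, as ideal gases at 298.15 K and 1 atm each; in this class two molecules meet at the saddle point. A Gibbs free energy of activation adds to the electronic barrier the changes in zero-point energy, thermal enthalpy and, times minus the temperature, entropy. The electronic barrier of this step, 2.8 kcal/mol, becomes 14.7 kcal/mol in free energy: the correction amounts to +11.9 kcal/mol. +11.2 kcal/mol is the entropy term by itself: where two molecules moved and turned freely, one unit does so at the saddle point, and the rest has become vibration. 56 steps of the class are counted: their median correction is +12.9 kcal/mol, and four of five run from +12.0 kcal/mol to +14.0 kcal/mol; this step's correction lies under that range. For a further step of the class: its electronic barrier plus 12.9 kcal/mol, margin 1.1 kcal/mol: enough in at least four of five counted steps. Here: 15.7 kcal/mol by the sum, 14.7 kcal/mol by the calculation: 1.0 kcal/mol apart, inside the margin; the margin is the longer of that range's two sides from the median, so a step beyond the end nearer the median can still lie inside it.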